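`C[CH:6]=[O:7].C[NH:4][CH3:8]`

Which bonds have to be made and broken, and between which of C6, O7, N4, C8, H4 and H8, in `C[CH:6]=[O:7].C[NH:4][CH3:8]>>C[N:4]=[CH2:8].C[CH2:6][OH:7]`? A class here gathers steps in which the same bonds change; in this step a carbon-hydrogen bond forms, a hydrogen-oxygen bond forms, a carbon-hydrogen bond breaks, a hydrogen-nitrogen bond breaks, a carbon-nitrogen single bond becomes a double bond and a carbon-oxygen double bond becomes a single bond; its fellow members are steps that start from two molecules, from a public data set, recomputed here. The class takes in which changing bonds share an atom and leaves out all else in a structure; in size the members go up to 9 non-hydrogen atoms.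

What are the two molecules? On the left stand acetaldehyde, `C[CH:6]=[O:7]`, and dimethylamine, `C[NH:4][CH3:8]`. In acetaldehyde, C6 is the carbonyl carbon: it bears a methyl group and one hydrogen and is doubly bonded to O7, which bears nothing else. In dimethylamine, N4 carries H4 and two methyl groups. C8 is the carbon of one of these groups, and H8 is one of its three hydrogens.

Where do the two named hydrogens go? H8-C8 breaks and C6-H8 forms, which hands H8 from the methyl carbon to the carbonyl carbon. H4-N4 breaks and O7-H4 forms, which hands H4 from nitrogen to oxygen.

What joins the reacting atoms at the saddle point? There, C6, O7, H4, N4, C8 and H8 form a ring of six atoms.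

What is new in the products? C8-N4 rises to a double bond in the imine `[CH2:8]=[N:4]C`, where C8 is a methylene end and N4 bears no hydrogen. C6-O7 drops to a single bond in ethanol, `C[CH2:6][OH:7]`, where C6 bears two hydrogens and O7 bears the former H4.

The geometries come from B3LYP-D3(BJ)/def2-SVP; the barriers, electronic energies in the gas phase, count from the separated molecules.

The barrier of this step: 27.8 kcal/mol at B3LYP-D3(BJ)/def2-SVP; 36.9 kcal/mol at ωB97M-V/def2-TZVP; the move, +9.1 kcal/mol. Among the 47 steps of its class computed alike the median move is +9.7 kcal/mol; between +8.6 kcal/mol and +10.5 kcal/mol lie eight of ten: this step lies inside that span. To estimate the barrier at ωB97M-V/def2-TZVP of a next step computed alike, take its barrier at B3LYP-D3(BJ)/def2-SVP, add the median of the class and keep 1.1 kcal/mol as allowance; eight of ten or more of the counted steps lay inside. With nothing added this step's barrier at B3LYP-D3(BJ)/def2-SVP lies 9.1 kcal/mol from the one at ωB97M-V/def2-TZVP; the class's median brings it to 37.5 kcal/mol, which is 0.6 kcal/mol off: within the allowance. The 47 steps counted include this step.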